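Which bonds change between the labelled atoms of this sulfinate, and how far is the barrier of its step corrected? In `COC(=O)c1ccc([S@:5](=O)[O:1][CH2:4][C:9]#[CH:2])cc1>>COC(=O)c1ccc([S@@:5](=O)([CH:2]=[C:9]=[CH2:4])=[O:1])cc1`, the left side has the sulfur S5 carrying three groups: a benzene ring with a methyl ester group at its para position, an unlabelled oxygen drawn double, and the single-bonded oxygen O1. S5 is drawn there with a defined configuration. O1 is bonded to the methylene carbon C4, which is bonded to the alkyne carbon C9; a triple bond joins C9 to the terminal carbon C2, which carries one hydrogen. No formal charge is drawn on any atom on either side. The step drawn here, read from left to right, is a [2,3] rearrangement of a propargyl sulfinate to an allenyl sulfone. One bond forms and one breaks: C2-S5 forms, joining the terminal alkyne carbon to the sulfur, and C4-O1 breaks, parting the methylene carbon from its oxygen. The bonds between these atoms change order as well: C2-C9 drops to a double bond, C9-C4 rises to a double bond, and O1-S5 rises to a double bond. At the saddle point the reacting atoms S5, O1, C4, C9 and C2 form a ring of five atoms. New in `[CH2:4]=[C:9]=[CH:2][S:5](=O)(=[O:1])c1ccc(C(=O)OC)cc1` is a sulfone sulfur: S5 bears two oxygens drawn double and is bonded to C2, which now bears S5 and one hydrogen. C9 is an allene carbon with two double bonds, and C4 is a methylene end bonded to no oxygen. One level throughout, B3LYP-D3(BJ)/def2-SVP, geometries and harmonic frequencies included; 298.15 K, an ideal gas at 1 atm; in this class one molecule passes through the saddle point; each barrier is taken from the reactant at its lowest located minimum. To the electronic barrier are added the changes in zero-point energy and thermal enthalpy and the entropy term, which is minus the temperature times the change in entropy. In free energy the barrier of this step reads 34.3 kcal/mol, in electronic energy 32.4 kcal/mol: they differ by the correction, +1.9 kcal/mol. 30 steps counted for the class: a median correction of +1.6 kcal/mol, four in five between 0.0 kcal/mol and +2.3 kcal/mol; this step's correction lies inside that range. For a further step of the class: its electronic barrier plus 1.6 kcal/mol, margin 1.6 kcal/mol: enough in at least four of five counted steps. For this step the sum is 34.0 kcal/mol, the computed barrier 34.3 kcal/mol: a gap of 0.3 kcal/mol, inside the margin.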